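Student: How high is the barrier for losing dihydrogen from `C/C(CN)=N/C=O`, and what does the transition state look like?

Tutor: Let us begin where a forecaster began who saw only the drawn structures. The forecaster pictured the hydrogen on the formyl carbon and one hydrogen on the saturated carbon being handed to each other within one closed array of six atoms. You can read that ring off the labelled reaction, `C/[C:4](=[N:2]/[CH:7]=O)[CH2:5]N>>C/[C:4]([N:2]=[C:7]=O)=[CH:5]/N.[H][H]`. It runs through H5, C5, C4, N2, C7 and H7. C5-H5 breaks, C7-H7 breaks, and H7-H5 forms as the new bond of `[H][H]`. What remains is `C/C(=C/N)N=C=O`.

On the barrier, the forecaster reasoned that the amino group on C5 would support the developing carbon-carbon double bond through its lone pair. It thought that the methyl group on C4 would add to this. The forecaster argued that the formyl carbon, already attached to oxygen and nitrogen, should release its hydrogen readily, and that the cumulated unit being made should be strongly bonded. The forecaster held that two strong bonds from carbon to hydrogen would still have to be given up with only partial repayment from the new bond between the hydrogens. It therefore expected a high cost for the step.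

On the geometry, the forecaster expected the bond from C5 to its hydrogen to be strongly stretched, since it thought C5 the more reluctant partner. The new bond between the two hydrogens was expected to be largely made at that point. The forecaster judged that breaking and making would be roughly balanced, and that the transition state should therefore sit in the middle of the path.

Now the calculation. At the saddle point it gives H7-H5 at 1.02 Å and C5-H5 at 1.55 Å and C7-H7 at 1.42 Å at the transition state. For reference, the stretched bonds start from C5-H5 at 1.11 Å at the reactant end of the path and C7-H7 at 1.12 Å. To speak of how much bonding has changed we need a convention: by bond order is meant the Wiberg bond order in the IAO basis, by charge the IAO charge, at B3LYP-D3(BJ)/def2-SVP. With that, the three forming and breaking bonds have made 51% of their change in bond order on average at the transition state, and the calculation gives a synchronicity of 0.89 at the transition state. As for the course of the path, the path has a single stage.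

Your question about the height needs a convention as well: energies are given in electronic energy at ωB97M-V/def2-TZVP//B3LYP-D3(BJ)/def2-SVP in the gas phase, unless something else is named, and a barrier is counted from the minimum at the reactant end of the path. The calculation gives a barrier of 54.4 kcal/mol in electronic energy above the minimum at the reactant end of the path at ωB97M-V/def2-TZVP//B3LYP-D3(BJ)/def2-SVP in the gas phase. For the step as a whole it gives a reaction energy of 15.5 kcal/mol in electronic energy between the minima at the two ends of the path at ωB97M-V/def2-TZVP//B3LYP-D3(BJ)/def2-SVP in the gas phase.

That leaves the guesses, one at a time. On the climb, the blind forecast of 65.0 kcal/mol for the barrier in electronic energy above the minimum at the reactant end of the path at ωB97M-V/def2-TZVP//B3LYP-D3(BJ)/def2-SVP in the gas phase came out 10.6 kcal/mol too high. On the new bond, the blind forecast of 0.98 Å for H7-H5 at the transition state came out 0.04 Å too short, which counts as a hit. On the bond at the saturated carbon, the forecast of 1.55 Å for C5-H5 came out exactly right, which counts as a hit. On the place of the saddle point along the path, the blind forecast that the transition state would be central holds: this is a central transition state.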